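`C[C:9](C[C:1](O)=[O:8])([C:5]#N)[OH:3]`

C9 carries a methyl group, a hydroxyl group made up of O3 and H3, a cyano group attached through C5, and a methylene link. Across that methylene stands C1, the carbon of a carboxylic acid group, with its double bond to O8 and its own hydroxyl group: `C[C:9](C[C:1](O)=[O:8])([C:5]#N)[OH:3]>>C[C:9](C[C:1](O)([OH:8])[C:5]#N)=[O:3]`. A class here gathers steps in which the same bonds change; in this step a carbon-carbon bond forms, a hydrogen-oxygen bond forms, a carbon-carbon bond breaks, a hydrogen-oxygen bond breaks, a carbon-oxygen single bond becomes a double bond and a carbon-oxygen double bond becomes a single bond; its fellow members are steps that start from one molecule, from two public data sets, recomputed here. The sorting looks at the changing bonds and at which of them share an atom, at nothing beyond in the molecule; the members hold up to 10 non-hydrogen atoms.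

Which bonds between carbon atoms change? C9-C5 breaks and C1-C5 forms. The cyano group passes from the carbon that bears the hydroxyl group to the carbon of the acid group.

Which bonds to hydrogen change? The O3-H3 bond breaks and the O8-H3 bond forms. H3 passes from the hydroxyl oxygen on C9 to the carbonyl oxygen on C1.

What becomes of the two carbon-oxygen bonds? C9-O3 rises to a double bond, and C1-O8 drops to a single bond.

How many atoms take part? At the saddle point the reacting atoms form a ring of six atoms: C1, C5, C9, O3, H3 and O8.

What is new in the product? It is a ketone at C9, and C1 bears the cyano group and two hydroxyl groups.

The two barriers are taken from the minimum at the reactant end of the path; one level serves throughout, B3LYP-D3(BJ)/def2-SVP in the gas phase, for geometries and harmonic frequencies too; in this class one molecule passes through the saddle point. To the electronic barrier is added the change in zero-point energy, the energy that a molecule's vibrations keep even at absolute zero. In electronic energy the barrier is 53.3 kcal/mol, with zero-point energy 49.7 kcal/mol: this step's correction comes to -3.6 kcal/mol. Over 162 counted steps of the class: a median correction of -3.3 kcal/mol, -4.6 kcal/mol to -2.2 kcal/mol for four in five; this step's correction lies inside that range. The rule to carry over: electronic barrier less 3.3 kcal/mol gives the barrier with zero-point energy, within 1.3 kcal/mol for at least four in five counted steps. 53.3 kcal/mol less 3.3 kcal/mol leaves 50.0 kcal/mol; computed: 49.7 kcal/mol; the gap, 0.3 kcal/mol, lies inside the margin.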